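Study note on one step: `C[c:9]1[n:10][n:5][cH:7][n:2][n:3]1.CO[C:8]#[C:6]C>>CO[C:8]1=[C:6](C)[C@:9]2(C)[N:10]=[N:5][C@H:7]1[N:2]=[N:3]2`.

The forecaster pictured the ring as the electron-poor partner and the alkyne as the electron-rich one. The forecaster reasoned that the empty orbital of the ring would sit mainly on its two carbons, ready to meet the filled orbital of the alkyne.

The step drawn here, read from left to right, is a Diels-Alder reaction of an azine with an alkyne.

Partner A is `C[c:9]1[n:10][n:5][cH:7][n:2][n:3]1`, which bears N2, N3, N5, C7, C9 and N10, and partner B is `C[C:6]#[C:8]OC`, which bears C6 and C8. The ring of partner A has six atoms, four of them nitrogen. C7 carries a hydrogen and C9 a methyl group. In partner B, C8 carries the methoxy group and C6 a methyl group. Two bonds form, C9-C6 and C7-C8, and both nitrogen-nitrogen pairs stay in the product as bridges. In the drawn product, N3-N2, N10-N5 and C6-C8 are all double bonds.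

Back to the forecast. The forecaster reasoned that the methoxy group would pull the filled orbital of the alkyne onto C6. The forecaster concluded that C6 should be the nucleophilic end and that C8 should trail. C9-C6 was expected to be clearly the shorter forming bond at the transition state, with C7-C8 quite long. The forecaster thought the methyl on C9 would temper that imbalance and leave its direction unchanged. For the height of the barrier, the forecaster judged that the methoxy group would activate the alkyne and that the lone methyl on the ring would do little to oppose it. It assumed that an alkyne would be a stiffer and less reactive partner than an alkene. The forecaster reasoned that the step should be strongly exothermic because two sigma bonds would replace two pi bonds. The forecaster inferred that long forming bonds and such a step should mean an early transition state. The forecaster concluded with one figure for the barrier and one for each forming bond.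

Now the saddle point. The calculation locates it with a single imaginary frequency of 453i cm-1, and the path has a single stage.

At the methyl-bearing ring carbon, the optimised structure has C9-C6 measuring 2.22 Å at the transition state. The forecast of 2.15 Å for C9-C6 came out 0.07 Å too short, which counts as a hit.

At the opposite ring carbon, the same structure has C7-C8 measuring 2.20 Å. The forecast of 2.45 Å for C7-C8 came out 0.25 Å too long.

C9-C6 at the transition state, 2.22 Å, and C7-C8, 2.20 Å, are about the same. The path ends with C9-C6 measuring 1.50 Å at the product end of the path and C7-C8 measuring 1.50 Å.

How far have the bonds come at that point? Charges are IAO charges and bond orders are Wiberg bond orders in the IAO basis, at B3LYP-D3(BJ)/def2-SVP. The two new bonds stand at a bond order of 0.33 for C9-C6 at the transition state and a bond order of 0.28 for C7-C8. C9-C6 has covered 32% of the way to its product bond order, and C7-C8 has covered 28% of the way to its product bond order. The two forming bonds have made 30% of their change in bond order on average. The blind forecast that the transition state would be early holds: the saddle point is early.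

C9-C6 and C7-C8 are about equally far along at the transition state. Of the stretching of the two forming bonds in the imaginary mode, C9-C6 makes up 44%. Inside the ring, the two nitrogen-nitrogen bonds show a bond order of 1.60 for N3-N2 at the transition state and a bond order of 1.57 for N10-N5. The old triple bond shows a bond order of 2.31 for C6-C8. Charge moves between the molecules as well: partner A has taken up 0.13 e of charge at the transition state, and partner B has given up 0.13 e of charge at the transition state.

On to energies, with one convention for all of them: unless the sentence names something else, read every energy as electronic energy at ωB97M-V/def2-TZVP on geometries from B3LYP-D3(BJ)/def2-SVP in the gas phase and every barrier as measured from the separated molecules. The whole step comes with a reaction energy that comes to -44.5 kcal/mol in electronic energy between the separate, relaxed molecules of the two sides at ωB97M-V/def2-TZVP//B3LYP-D3(BJ)/def2-SVP in the gas phase.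

What does it cost to reach the saddle point? The electronic distortion energy of partner A at B3LYP-D3(BJ)/def2-SVP in the gas phase, 19.6 kcal/mol, is larger than that of partner B, 16.6 kcal/mol. Split into its parts, the climb looks like this: the 19.6 kcal/mol of electronic energy to distort partner A, the 16.6 kcal/mol of electronic energy to distort partner B and the electronic interaction energy of -21.2 kcal/mol between them add up to the barrier of 15.0 kcal/mol in electronic energy above the separated molecules at B3LYP-D3(BJ)/def2-SVP in the gas phase.

The remaining question is the height of the barrier across the functionals. On the geometries optimised at B3LYP-D3(BJ)/def2-SVP, the saddle point's and those of the minima on both sides, the barrier in electronic energy above the separated molecules in the gas phase comes to 15.0 kcal/mol at B3LYP-D3(BJ)/def2-SVP, 23.7 kcal/mol at B3LYP/6-31G(d), 17.4 kcal/mol at M06-2X/6-311+G(d,p), 15.3 kcal/mol at PBE0-D3(BJ)/def2-TZVP and 19.6 kcal/mol at ωB97M-V/def2-TZVP. The blind forecast of 17.0 kcal/mol for the barrier in electronic energy above the separated molecules at ωB97M-V/def2-TZVP//B3LYP-D3(BJ)/def2-SVP in the gas phase came out 2.6 kcal/mol too low.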